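What has to be known first is what sits on the reacting atoms of `CC(=O)O/[CH:6]=[CH:8]/[CH:3]=[CH2:9].O=C[C:1](Cl)=[CH2:5]>>CC(=O)O[C@@H:6]1[CH:8]=[CH:3][CH2:9][CH2:5][C@@:1]1(Cl)C=O`. C6 carries the oxygen of the acetate ester and is double-bonded to C8, while C3 is double-bonded to the methylene end C9. In the other molecule C1 carries a chlorine and a formyl group and is double-bonded to the methylene end C5. The drawn product says what must change: C6-C1 and C9-C5 form, C3-C8 rises to a double bond, and C9-C3, C8-C6 and C5-C1 drop to single bonds. A ring of six atoms closes. The transition state in question is exo, with the formyl group s-cis to the C5-C1 double bond.

As drawn, from left to right, this step is a Diels-Alder reaction.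

What could be foreseen from the drawing alone? The forecaster reasoned that the oxygen on C6 would donate electrons and that the aldehyde and chlorine would leave C1 electron-poor. It reasoned that this pairing should bring the barrier below that of an unsubstituted case. The forecaster expected energy to be released as pi bonds are traded for sigma bonds. The forecaster thought that the quaternary C1 beside C6 would trim that release a little.

A barrier needs its terms fixed: unless the sentence names something else, read every energy as electronic energy at ωB97M-V/def2-TZVP on geometries from B3LYP-D3(BJ)/def2-SVP in the gas phase and every barrier as measured from the separated molecules.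

How high is the saddle point, then? The calculation finds a 15.4 kcal/mol barrier in electronic energy above the separated molecules at ωB97M-V/def2-TZVP//B3LYP-D3(BJ)/def2-SVP in the gas phase. On that height, the blind forecast of 17.0 kcal/mol for the barrier in electronic energy above the separated molecules at ωB97M-V/def2-TZVP//B3LYP-D3(BJ)/def2-SVP in the gas phase proved 1.6 kcal/mol too high, which counts as a hit.

Does the kind of energy matter? With zero-point energy included, the count is a 17.2 kcal/mol barrier in electronic energy with zero-point energy above the separated molecules at ωB97M-V/def2-TZVP//B3LYP-D3(BJ)/def2-SVP in the gas phase. For enthalpy, the computed figure is a 16.5 kcal/mol barrier in enthalpy above the separated molecules at ωB97M-V/def2-TZVP//B3LYP-D3(BJ)/def2-SVP in the gas phase.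

The next quantity weighs heat against disorder at a fixed temperature, from the starting state up to the saddle point. The harmonic treatment yields a 30.9 kcal/mol barrier in free energy (harmonic, 1 atm) above the separated molecules at ωB97M-V/def2-TZVP//B3LYP-D3(BJ)/def2-SVP in the gas phase. The low modes, handled after Grimme, give a 31.5 kcal/mol barrier in free energy (low modes after Grimme, 1 atm) above the separated molecules at ωB97M-V/def2-TZVP//B3LYP-D3(BJ)/def2-SVP in the gas phase. What of the standard state? The two treatments then give a 29.0 kcal/mol barrier in free energy (harmonic, 1 M) above the separated molecules at ωB97M-V/def2-TZVP//B3LYP-D3(BJ)/def2-SVP in the gas phase and a 29.6 kcal/mol barrier in free energy (low modes after Grimme, 1 M) above the separated molecules at ωB97M-V/def2-TZVP//B3LYP-D3(BJ)/def2-SVP in the gas phase.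

From where is the climb counted? Another starting point brings a 19.8 kcal/mol barrier in electronic energy above the complex of the two partners at ωB97M-V/def2-TZVP//B3LYP-D3(BJ)/def2-SVP in the gas phase. The same start yields a 22.9 kcal/mol barrier in free energy (harmonic, 1 atm) above the complex of the two partners at ωB97M-V/def2-TZVP//B3LYP-D3(BJ)/def2-SVP in the gas phase.

How far apart do the two zeros lie? Counted from the complex of the two partners the barrier in electronic energy at B3LYP-D3(BJ)/def2-SVP in the gas phase is 7.3 kcal/mol higher than counted from the separated molecules. Keep basis-set superposition in mind: with a double-zeta basis, partners that sit close use each other's basis functions, so the complex and the saddle point both come out a few kcal/mol too low relative to the separated molecules.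

Where does the step lead? The separate molecules show a reaction energy of -46.6 kcal/mol in electronic energy between the separate, relaxed molecules of the two sides at ωB97M-V/def2-TZVP//B3LYP-D3(BJ)/def2-SVP in the gas phase. The blind forecast of -37.0 kcal/mol for the reaction energy in electronic energy between the separate, relaxed molecules of the two sides at ωB97M-V/def2-TZVP//B3LYP-D3(BJ)/def2-SVP in the gas phase proved 9.6 kcal/mol too high. The path has a reaction energy of -37.7 kcal/mol in electronic energy between the minima at the two ends of the path at ωB97M-V/def2-TZVP//B3LYP-D3(BJ)/def2-SVP in the gas phase. Its two ends also show a reaction energy of -32.7 kcal/mol in electronic energy between the minima at the two ends of the path at B3LYP-D3(BJ)/def2-SVP in the gas phase.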